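`C=CC[N+:9](=[CH2:2])[O-:3].CN(C)C(=O)[CH:7]=[CH2:5]`

Start at the nitrogen. N9 carries an allyl group, is double-bonded to C2, a bare methylene end, and is single-bonded to O3, which bears the formal negative charge while N9 bears the formal positive one. On the other partner, C7 carries the dimethylcarbamoyl group and one hydrogen and is double-bonded to C5, another bare methylene end. Here is the whole step: `C=CC[N+:9](=[CH2:2])[O-:3].CN(C)C(=O)[CH:7]=[CH2:5]>>C=CC[N:9]1[CH2:2][C@H:7](C(=O)N(C)C)[CH2:5][O:3]1`.

As drawn, from left to right, this step is a 1,3-dipolar cycloaddition of a nitrone to an alkene.

Two bonds form, C2-C7 and O3-C5. Each joins atoms of the two partners: C2 and O3 come from the nitrone, C7 and C5 from the alkene. C2-N9 drops to a single bond, and so does C7-C5. The drawn product has a ring of five atoms, N9, C2, C7, C5 and O3, with the allyl group still on N9 and the dimethylcarbamoyl group on C7, which now stands between C2 and C5. The formal charges on N9 and O3 are gone, and the allyl double bond is the same on both sides of the arrow. The dimethylcarbamoyl group keeps all its bonds as drawn. C7 is drawn with a defined configuration in the product.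

The drawing gives connectivity and nothing on energy; for that the calculation has to speak. The calculated transition state is endo, with the amide carbonyl group s-cis to the reacting C7-C5 double bond. Unless the sentence names something else, read every energy as electronic energy at B3LYP-D3(BJ)/def2-SVP in the gas phase and every barrier as measured from the complex of the two partners. By bond order is meant the Wiberg bond order in the IAO basis, by charge the IAO charge.

How far apart do C2 and C7 stand, and O3 and C5, at the start of the stretch in which the bonds change? In the calculation, at 1% of the stretch of the path in which the bonds change, the electronic energy at B3LYP-D3(BJ)/def2-SVP in the gas phase is 2.0 kcal/mol above the complex of the two partners, with C2-C7 at 2.78 Å (bond order 0.06), O3-C5 at 2.45 Å (0.10).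

Where on the path does the transition state lie? The transition state lies at 51% of the stretch of the path in which the bonds change.

How high is the path at that point? At the saddle point the calculation puts a barrier of 10.3 kcal/mol at B3LYP-D3(BJ)/def2-SVP in the gas phase, in electronic energy, above the complex of the two partners. Right beside it stands a barrier of 12.6 kcal/mol at ωB97M-V/def2-TZVP//B3LYP-D3(BJ)/def2-SVP in the gas phase, in electronic energy, above the complex of the two partners.

How far have the two forming bonds come at the transition state? At the transition state the two forming bonds stand, on average, at 41% of their change in bond order; under 40% counts as early and over 60% as late, so it is central; the per cent of the stretch measures something else, the place on the way. Along the path the bonds change in one stage.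

Then back to C2-C7 and O3-C5, on the product side of the transition state. Here at 75% of the stretch of the path in which the bonds change, the electronic energy at B3LYP-D3(BJ)/def2-SVP in the gas phase is 2.7 kcal/mol above the complex of the two partners, with C2-C7 at 1.96 Å (bond order 0.67), O3-C5 at 1.71 Å (0.74). At 75% of that stretch the path is not yet at its end: the energy there lies 24.0 kcal/mol above the minimum at the product end of the path. The step comes out with a reaction energy of -21.3 kcal/mol at B3LYP-D3(BJ)/def2-SVP in the gas phase, in electronic energy, between the minima at the two ends of the path.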